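`[H]/N=[C:3](\C)[N:9](C)N.N[CH:4]=[CH2:7]`

Four atoms, C3, C4, C7 and N9, make up the ring in which the bonds change at the saddle point of `[H]/N=[C:3](\C)[N:9](C)N.N[CH:4]=[CH2:7]>>[H]/N=[C:3](\C)[C@H:4](N)[CH2:7][N:9](C)N`. What changes in this step is this: a carbon-carbon bond forms, a carbon-nitrogen bond forms, a carbon-nitrogen bond breaks and a carbon-carbon double bond becomes a single bond; the class of this step holds steps that start from two molecules, taken from a public data set and computed anew, that share one pattern of such changes with it. In the steps of one class the same bonds change and the same ones share an atom; the members have at most 10 non-hydrogen atoms.

The first molecule, `[H]/N=[C:3](\C)[N:9](C)N`, is built around C3. This carbon bears a methyl group, is double-bonded to a nitrogen that carries one hydrogen, and is singly bonded to N9. Besides C3, N9 bears a methyl group and an amino group, which places a nitrogen-nitrogen bond in the molecule. The second molecule, `[CH2:7]=[CH:4]N`, has two carbons joined by a double bond: C4 bears an amino group and one hydrogen, and C7 is the methylene end. Between these two molecules, C3-C4 forms and N9-C7 forms, N9-C3 breaks, and C4-C7 drops to a single bond. In the product `[H]/N=[C:3](\C)[C@H:4](N)[CH2:7][N:9](C)N`, the two carbons of the second molecule stand between C3 and N9, in the chain C3, C4, C7, N9. C4 is a stereocentre that bears C3, C7, the amino group and one hydrogen, and C7 is a methylene group bonded to N9.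

In this class two molecules meet at the saddle point; its barriers here are measured from the separated molecules, at B3LYP-D3(BJ)/def2-SVP, gas phase, on that level's own geometries and harmonic frequencies. At absolute zero the vibrations still hold energy, the zero-point energy; its change up to the saddle point corrects the electronic barrier. For this step the calculation gives 55.3 kcal/mol in electronic energy and 56.4 kcal/mol with zero-point energy: its correction is +1.1 kcal/mol. The class is counted over 210 steps: their median correction is +1.1 kcal/mol, and four in five of them fall between +0.3 kcal/mol and +1.9 kcal/mol; the step told here lies inside that range. With only the electronic barrier of a further step in hand: add 1.1 kcal/mol, keep 0.8 kcal/mol as margin; at least four of five counted steps lay inside. Applied here the rule yields 56.4 kcal/mol, the calculation 56.4 kcal/mol; that leaves 0.0 kcal/mol, which is inside the margin.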